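Start with what hangs on the carbons that react. In the furan `CS[c:2]1o[cH:1][cH:9][cH:8]1` a methylthio group sits on C2, and C1, the other carbon next to the ring oxygen, carries a hydrogen. In the alkene `CO/[CH:7]=[CH:6]/C#N` a methoxy group sits on C7 and a cyano group on C6, trans across the C6-C7 double bond, and each of these two carbons also carries a hydrogen. The product is one molecule, the oxygen-bridged bicycle `CO[C@@H:7]1[C@H:1]2O[C@:2](SC)([CH:8]=[CH:9]2)[C@H:6]1C#N`. As drawn, from left to right, this step is a Diels-Alder reaction. The furan is the diene, with C1 and C2 as its ends, and the alkene is the dienophile. Two bonds form on the product side. The new C2-C6 bond joins the carbon bearing the methylthio group to the carbon bearing the cyano group, and the new C1-C7 bond joins the furan carbon bearing hydrogen to the carbon bearing the methoxy group. No connection between two atoms is gone outright; the losses are in bond order. C6-C7 drops to a single bond, and in the furan ring C2-C8 and C9-C1 each drop to a single bond. C8-C9 rises to a double bond. The product's carbon ring of six atoms runs C1, C7, C6, C2, C8, C9. As drawn, C1, C2, C6 and C7 are all stereocentres in the product, and the transition state of this step is the exo one, with the cyano group as the reference group. The class is one in which two molecules become one; a reaction energy here is the product side's energy less the reactant side's, taken between the separate, relaxed molecules of the two sides; the geometries, the harmonic frequencies and the energies all come from one level, B3LYP-D3(BJ)/def2-SVP in the gas phase. This step's reaction energy is -1.4 kcal/mol in electronic energy and 1.2 kcal/mol with zero-point energy: a correction of +2.6 kcal/mol. The correction is a change in zero-point energy, the energy that every vibration keeps even at absolute zero: one molecule made from two has more vibrations than the two had together. Across all classes, over 22,029 computed steps in which two molecules become one (none larger than 28 non-hydrogen atoms), +4.5 kcal/mol is the median correction, and from +3.4 kcal/mol to +5.6 kcal/mol lie four in five; for a step whose class is not counted, that gives: electronic reaction energy plus 4.5 kcal/mol, margin 1.1 kcal/mol. That margin comes from the classes counted, most of them cycloadditions, and holds less often outside them. Counting this class alone, 4,083 steps give a median correction of +5.1 kcal/mol, four in five between +3.6 kcal/mol and +5.6 kcal/mol; this step's own correction lies under that range. The class's rule gives a further step's reaction energy with zero-point energy as its electronic reaction energy plus 5.1 kcal/mol, give or take 1.5 kcal/mol, that range's farthest reach from its median; the two margins come from how far the corrections scatter; the error of the level itself is in neither. On this step, by the count of molecules alone, -1.4 kcal/mol plus 4.5 kcal/mol gives 3.1 kcal/mol, 1.9 kcal/mol from the computed 1.2 kcal/mol: outside the count's margin of 1.1 kcal/mol. With the class's median instead, -1.4 kcal/mol plus 5.1 kcal/mol makes 3.7 kcal/mol, 2.5 kcal/mol away from the computed 1.2 kcal/mol, outside the class's margin of 1.5 kcal/mol; on this step the rule by the count of molecules is the closer of the two. With the geometries unchanged, a better level, ωB97M-V/def2-TZVP, gives this step an electronic reaction energy of -7.6 kcal/mol. With zero-point energy that makes -5.0 kcal/mol, which is downhill, not uphill.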